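What did the forecaster have, and what did it lack? It had the two drawn molecules, the bonds that change, and the method; it had no length, no energy and no bond order. The drawn structures say this much. Partner A is `C=CC[N+:7](=[CH2:9])[O-:4]`, which bears O4, N7 and C9, and partner B is `[CH2:1]=[CH:3]C(N)=O`, which bears C1 and C3. C9-C3 forms and O4-C1 forms, so a ring of five atoms closes in the product `C=CC[N:7]1[CH2:9][C@H:3](C(N)=O)[CH2:1][O:4]1`, made up of O4, N7, C9, C3 and C1. C9-N7 drops to a single bond and C3-C1 drops to a single bond.

From there the reasoning had to go on unaided. The forecaster reasoned that two molecules joining into one would pay in free energy for the motion they give up, and it thought that this payment would sit on an electronic barrier of little height. The forecaster pictured electrons flowing from the carbon end of the three-atom unit toward the alkene carbon next to the amide carbonyl, a picture that is probably mistaken, since the nucleophilic end of this nitrone is the oxygen and the electrophilic carbon of that alkene is the far one, C1. It reasoned from that picture that the carbon-carbon contact should be the tighter of the two at the saddle point, and that the oxygen-carbon contact should be the longer one. The forecaster judged both contacts to be a long way from their final lengths, and it concluded that the transition state would be early.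

What has to be known before anything else? The geometry of the saddle point, whose reacting atoms form a ring of five atoms in the endo arrangement, with the amide carbonyl s-cis to the reacting double bond C3-C1. The optimised structure has C9-C3 measuring 2.23 Å at the transition state. On that contact, the forecast of 2.20 Å for C9-C3 was 0.03 Å too short, which counts as a hit. How close has the oxygen come? The same structure shows O4-C1 measuring 1.96 Å. The forecast of 2.42 Å for O4-C1 was 0.46 Å too long. For scale, the ring once closed has C9-C3 measuring 1.57 Å at the product end of the path and O4-C1 measuring 1.43 Å.

Lengths alone do not say how much bonding is present, and a definition is needed: by bond order is meant the Wiberg bond order in the IAO basis, by charge the IAO charge, at B3LYP-D3(BJ)/def2-SVP. In these terms, C9-C3 has made 36% of its change in bond order at the transition state, and O4-C1 has made 45% of its change in bond order. The average comes next: the two forming bonds have made 40% of their change in bond order on average. As to where the saddle point lies along the way, the blind forecast that the transition state would be early does not hold: the transition state is central.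

How high is the climb? A convention comes before any energy: what follows is free energy (low modes after Grimme, 1 M) at PBE0-D3(BJ)/def2-TZVP on geometries from B3LYP-D3(BJ)/def2-SVP in the gas phase wherever nothing else is named, with each barrier counted from the separated molecules. What does each partner pay to reach its shape at the saddle point, and what do the two get back? The 15.0 kcal/mol of electronic energy to distort partner A, the 9.7 kcal/mol of electronic energy to distort partner B and the electronic interaction energy of -25.8 kcal/mol between them add up to the barrier of -1.1 kcal/mol in electronic energy above the separated molecules at B3LYP-D3(BJ)/def2-SVP in the gas phase. In the calculation the climb appears as a barrier in free energy (low modes after Grimme, 1 M) above the separated molecules at PBE0-D3(BJ)/def2-TZVP//B3LYP-D3(BJ)/def2-SVP in the gas phase that comes to 16.6 kcal/mol. Set against this value, the blind forecast of 22.0 kcal/mol for the barrier in free energy (low modes after Grimme, 1 M) above the separated molecules at PBE0-D3(BJ)/def2-TZVP//B3LYP-D3(BJ)/def2-SVP in the gas phase was 5.4 kcal/mol too high.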